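`FC(F)[C:10]#[N+:2][CH-:5][C:4]1=[C:6]([CH3:3])CCC1`

Let us begin with the neighbours on the left of the board. The methyl group C3 stands on C6, a carbon of a five-membered ring, and C6 is double-bonded to the ring carbon C4. C4 carries C5, the carbon with the formal negative charge, and C5 is bound to N2, which has the formal positive charge. N2 is triple-bonded to C10, and C10 bears the difluoromethyl group. We write the whole step like this: `FC(F)[C:10]#[N+:2][CH-:5][C:4]1=[C:6]([CH3:3])CCC1>>FC(F)/[CH:10]=[N:2]/[CH:5]=[C:4]1/CCC[C:6]1=[CH2:3]`.

The step drawn here, read from left to right, is a [1,6] shift of hydrogen from a methyl group, cis to the dipole on the far carbon of the vinyl group, to the nitrile carbon of a C-vinyl nitrile ylide, giving a 2-azatriene.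

Now we do the bookkeeping. The H3-C3 bond breaks and the H3-C10 bond forms. As drawn, C3-C6 rises to a double bond, C4-C5 rises to a double bond, C6-C4 drops to a single bond, and N2-C10 drops from a triple to a double bond. On the right, C3 is a methylene end on the ring.

We take the saddle point and the minima on both sides from B3LYP-D3(BJ)/def2-SVP, and every other level is a single point on those structures. So we have three questions for the board. How high is the barrier for H3 to cross from C3 to C10? How far does that number differ from level to level? What does each level give for the reaction energy?

The setting, unless another is named: electronic energy, B3LYP-D3(BJ)/def2-SVP, the gas phase, with a barrier measured from the reactant at its lowest located minimum. We start with the barrier. Level after level on the same structures (the saddle point and the minima on both sides, from B3LYP-D3(BJ)/def2-SVP), the barrier in electronic energy above the reactant at its lowest located minimum in the gas phase reads 15.0 kcal/mol at B3LYP-D3(BJ)/def2-SVP, 16.7 kcal/mol at B3LYP-D3(BJ)/def2-TZVP, 19.7 kcal/mol at M06-2X/def2-TZVP, 13.7 kcal/mol at PBE0-D3(BJ)/def2-SVP, 15.1 kcal/mol at PBE0-D3(BJ)/def2-TZVP and 17.2 kcal/mol at ωB97X-D/6-311+G(d,p).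

Now the reaction energies, for the whole change from left to right. The geometry's own level has a -20.5 kcal/mol reaction energy at B3LYP-D3(BJ)/def2-SVP in the gas phase, in electronic energy, between the reactant and the product, each at its lowest located minimum. The next level has a -21.3 kcal/mol reaction energy at B3LYP-D3(BJ)/def2-TZVP//B3LYP-D3(BJ)/def2-SVP in the gas phase, in electronic energy, between the reactant and the product, each at its lowest located minimum. After it we write down a -22.4 kcal/mol reaction energy at M06-2X/def2-TZVP//B3LYP-D3(BJ)/def2-SVP in the gas phase, in electronic energy, between the reactant and the product, each at its lowest located minimum. The following pair of levels has a -19.9 kcal/mol reaction energy at PBE0-D3(BJ)/def2-SVP//B3LYP-D3(BJ)/def2-SVP in the gas phase, in electronic energy, between the reactant and the product, each at its lowest located minimum and a -20.8 kcal/mol reaction energy at PBE0-D3(BJ)/def2-TZVP//B3LYP-D3(BJ)/def2-SVP in the gas phase, in electronic energy, between the reactant and the product, each at its lowest located minimum. The list closes with a -23.2 kcal/mol reaction energy at ωB97X-D/6-311+G(d,p)//B3LYP-D3(BJ)/def2-SVP in the gas phase, in electronic energy, between the reactant and the product, each at its lowest located minimum.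

Back to the barrier, and we set each level against the geometry's own, in the same order as before. Taking the opening entry, with B3LYP-D3(BJ)/def2-SVP as the reference, B3LYP-D3(BJ)/def2-TZVP//B3LYP-D3(BJ)/def2-SVP gives a barrier, counted from the reactant at its lowest located minimum, that is 1.7 kcal/mol higher, in electronic energy in the gas phase. Turning to the next level, with B3LYP-D3(BJ)/def2-SVP as the reference, M06-2X/def2-TZVP//B3LYP-D3(BJ)/def2-SVP gives a barrier, counted from the reactant at its lowest located minimum, that is 4.7 kcal/mol higher, in electronic energy in the gas phase. For the first level of the pair, with B3LYP-D3(BJ)/def2-SVP as the reference, PBE0-D3(BJ)/def2-SVP//B3LYP-D3(BJ)/def2-SVP gives a barrier, counted from the reactant at its lowest located minimum, that is 1.3 kcal/mol lower, in electronic energy in the gas phase. For the second level of the pair, with B3LYP-D3(BJ)/def2-SVP as the reference, PBE0-D3(BJ)/def2-TZVP//B3LYP-D3(BJ)/def2-SVP moves the barrier, counted from the reactant at its lowest located minimum, by no more than 0.1 kcal/mol, in electronic energy in the gas phase: the two values count as about the same. And for the closing entry, with B3LYP-D3(BJ)/def2-SVP as the reference, ωB97X-D/6-311+G(d,p)//B3LYP-D3(BJ)/def2-SVP gives a barrier, counted from the reactant at its lowest located minimum, that is 2.2 kcal/mol higher, in electronic energy in the gas phase.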